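I begin with the drawing. `c1cc(cc2c1O[C@H](C)C2)-c1c(OC[CH:1]=[CH2:5])[c:9]cc(c1)CCC>>[C@@H:1]1([CH2:5])COc2c(cc(c[c:9]21)CCC)-c1ccc2c(C[C@H](O2)C)c1`

C9 is the radical carbon, a member of the benzene ring. One neighbour of C9 bears a hydrogen. The other neighbour bears the ether oxygen. That oxygen carries a methylene group, and the methylene group carries C1. C1 bears one hydrogen and is double-bonded to C5, the terminal methylene carbon. The bicyclic aryl group sits on the ring carbon next to the oxygen-bearing carbon. The propyl group sits on the ring too, and neither group is on a reacting atom.

Now the bonds. C1-C9 forms. C5-C1 turns into a single bond. As drawn, no bond breaks. In the product, C5 is the radical carbon, outside the new ring.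

The drawing shows an attack of an aryl radical on an allyl group that closes a five-membered ring.

How far apart are C1 and C9 in the transition structure? How much has the double bond stretched there? The saddle point has a C1-C9 distance of 2.31 Å at the saddle and a C5-C1 distance of 1.34 Å in the transition state. I set the other two pictures beside it. The reactant has C5-C1 at 1.32 Å at the path's start. The product has C1-C9 measuring 1.52 Å at the end of the path and a C5-C1 distance of 1.48 Å at the path's end.

Energies come next. The energies and geometries are those of OrbMol v2, which is a neural network potential. For what comes now, gas-phase free energy (1 atm, 298 K, low modes after Grimme) is meant, counted from the path's first minimum.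

How large is the barrier? The computation returns a 2.7 kcal/mol barrier. And where does the step land? It comes with a -34.0 kcal/mol reaction energy, from start to end of the path. One starting conformer lies behind the barrier. The potential imitates ωB97M-V in def2-TZVPD.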